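`N#Cc1cccc(/[CH:8]=[CH:5]\[CH2:2][O:7][CH:6]=[CH2:9])c1>>N#Cc1cccc([C@@H:8]([CH2:9][CH:6]=[O:7])[CH:5]=[CH2:2])c1`

`N#CC/[CH:8]=[CH:5]\[CH2:2][O:7][CH:6]=[CH2:9]>>N#CC[C@@H:8]([CH2:9][CH:6]=[O:7])[CH:5]=[CH2:2]`

Read from left to right, both reactions drawn here are of one class: each is a Claisen-type [3,3]-sigmatropic rearrangement of an allyl vinyl or allyl aryl ether, sulfide or amine.

The 3-cyanophenyl member and the cyanomethyl member share one reacting chain of six atoms. Each molecule is an allyl vinyl ether: the vinyl group, made up of C6 and C9, is attached to O7 through C6, and O7 is joined to the methylene carbon C2, which carries the alkene of C5 and C8. In both reactions, C9-C8 forms and O7-C2 breaks in the same step. C6-O7 rises to a double bond, and C2-C5 rises to a double bond. C9-C6 drops to a single bond, and C5-C8 drops to a single bond. The one group that is changed sits on C8, an atom that gains a bond. In the 3-cyanophenyl member, C8 is attached directly to a benzene ring that has a cyano group meta to that attachment. In the cyanomethyl member, C8 is attached to a methylene carbon that bears a cyano group. Each product is an aldehyde, with C6 as its carbonyl carbon and O7 as its carbonyl oxygen. C9 is a methylene link between C6 and C8, and C8 carries a new vinyl group, made up of C5 and C2, along with the changed group.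

Two barriers that lie 1.0 kcal/mol or less apart count as too close to call; each structure is the one optimised at B3LYP-D3(BJ)/def2-SVP, whatever the level of its energy; the kind of energy and the medium stay the same throughout: electronic energy, in the gas phase; the two barriers have the same kind of zero: the reactant at its lowest located minimum.

The barriers at B3LYP/def2-SVP are 34.7 kcal/mol for the 3-cyanophenyl member and 31.6 kcal/mol for the cyanomethyl member: the two lie 3.1 kcal/mol apart, and the cyanomethyl member has the lower barrier.

At B3LYP-D3(BJ)/def2-SVP, the 3-cyanophenyl member has a barrier of 30.9 kcal/mol and the cyanomethyl member one of 27.8 kcal/mol: the two lie 3.1 kcal/mol apart, and the cyanomethyl member has the lower barrier.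

Going from B3LYP/def2-SVP to B3LYP-D3(BJ)/def2-SVP, the barrier of the 3-cyanophenyl member moves by -3.8 kcal/mol, that of the cyanomethyl member by -3.8 kcal/mol: taken as the cyanomethyl member's barrier less the 3-cyanophenyl member's, the gap is -3.1 kcal/mol before the change and after, the same to the tenth.

Among 1,500 counted pairs that 1,538 reactions of the class form, the median size of a barrier's move is 3.3 kcal/mol, that of a gap's move 0.5 kcal/mol; 1.0 kcal/mol or less is the move of eight gaps in ten; of the 877 pairs whose gap is called at B3LYP/def2-SVP, the order at B3LYP-D3(BJ)/def2-SVP is the same in 732, the reverse in none and too close to call in 145; this pair is among those counted.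

With a further pair of the class in view, carry the gap over from B3LYP/def2-SVP to B3LYP-D3(BJ)/def2-SVP unchanged and allow 1.0 kcal/mol, which covers eight cases of ten; a single barrier is another matter: its median move, 3.3 kcal/mol, is at least twice the gap's, 0.5 kcal/mol; what is counted is what the change of level does to a pair's gap, not the error of either level.

Here the gap moves by 0.0 kcal/mol, which is within the allowance of 1.0 kcal/mol; and the order stands: the lower barrier is the cyanomethyl member's at B3LYP/def2-SVP and at B3LYP-D3(BJ)/def2-SVP.

How often such an estimate holds was counted on some computed cases of the class; for further cases it may hold less often.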